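When these two molecules join, does one new bond run ahead of the other, or do both grow in step? Here is the step on the board: `C[C:9]#[N+:4][O-:3].FC(F)(F)[N:5]=[CH2:7]>>C[C:9]1=[N:4][O:3][CH2:7][N:5]1C(F)(F)F`. The step drawn here, read from left to right, is a 1,3-dipolar cycloaddition of a nitrile oxide to an imine. To keep the molecules apart in your notes, partner A is `C[C:9]#[N+:4][O-:3]`, which bears O3, N4 and C9, and partner B is `[CH2:7]=[N:5]C(F)(F)F`, which bears N5 and C7.

Start from the drawing. C9-N5 forms and O3-C7 forms, and these two new bonds close a ring of five atoms: C9, N4, O3, C7 and N5. N5-C7 drops to a single bond, and C9-N4 goes from triple to double. Now check what sits on those atoms. A methyl group stands on C9, the trifluoromethyl group stands on N5, and C7 is a methylene end.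

Go to the transition state. How long are the two forming bonds there? The optimised structure has lengths of 2.13 Å for C9-N5 and 2.09 Å for O3-C7 at the transition state. In the product you find C9-N5 at 1.41 Å at the product end of the path and O3-C7 at 1.42 Å.

By bond order is meant the Wiberg bond order in the IAO basis, by charge the IAO charge, at B3LYP-D3(BJ)/def2-SVP. How far has each bond come, then? The saddle point carries a bond order of 0.29 for C9-N5 at the transition state and a bond order of 0.33 for O3-C7. C9-N5 has made 27% of its change in bond order, and O3-C7 has made 32% of its change in bond order. Here is the answer to your opening question: along the path O3-C7 and C9-N5 change together. Where on the path does this point lie? The saddle point is early, and the path runs in one stage.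

Which partner gives electrons? Look at the frontier orbitals: the gap from the HOMO of partner A to the LUMO of partner B at B3LYP-D3(BJ)/def2-SVP, 5.2 eV, is smaller than the gap from the HOMO of partner B to the LUMO of partner A at B3LYP-D3(BJ)/def2-SVP, 9.1 eV. At the saddle point itself, partner A has given up 0.08 e of charge at the transition state.

From here on, energies are given in electronic energy at ωB97M-V/def2-TZVP//B3LYP-D3(BJ)/def2-SVP in the gas phase, unless something else is named, and a barrier is counted from the separated molecules. What does it cost to bend each partner into shape? The electronic distortion energy of partner B at B3LYP-D3(BJ)/def2-SVP in the gas phase, 5.3 kcal/mol, is smaller than that of partner A, 21.3 kcal/mol. And what do the two bent partners get back from each other? The calculation finds an electronic interaction energy of -21.5 kcal/mol between the two distorted partners at the transition state at B3LYP-D3(BJ)/def2-SVP in the gas phase.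

So how high is the climb? You arrive at a barrier in electronic energy above the separated molecules at ωB97M-V/def2-TZVP//B3LYP-D3(BJ)/def2-SVP in the gas phase that comes to 7.8 kcal/mol. And where does the step end? It ends with a reaction energy in electronic energy between the separate, relaxed molecules of the two sides at ωB97M-V/def2-TZVP//B3LYP-D3(BJ)/def2-SVP in the gas phase that comes to -45.3 kcal/mol.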